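How far along its path does the saddle point of this azide and alkyne step lie, and does it stand where the others of its class stand?

The ring of atoms in which the bonds change can be read straight from the reaction as drawn: `C[Si](C)(C)[N:3]=[N+:5]=[N-:4].Br[C:9]#[CH:8]>>C[Si](C)(C)[n:3]1[n:5][n:4][cH:8][c:9]1Br`. The step drawn here, read from left to right, is a 1,3-dipolar cycloaddition of an azide to an alkyne. At the saddle point the reacting atoms form a ring of five atoms, and it helps to walk around it: N3, N5 and N4 come from the azide, C8 and C9 from the alkyne.

Now take the two molecules one at a time. The first, `C[Si](C)(C)[N:3]=[N+:5]=[N-:4]`, is trimethylsilyl azide. Its chain of three nitrogens runs N3, N5, N4. N3 carries the silicon atom with its three methyl groups, N5 in the middle carries the formal positive charge, and N4 at the far end carries the formal negative charge and has no substituent. The second, `[CH:8]#[C:9]Br`, is bromoacetylene. Its two carbons are joined by a triple bond, C9 bears the bromine atom and C8 bears the hydrogen atom.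

Next, the bonds. Two new bonds form, and each joins one end of the azide chain to one end of the alkyne. N3-C9 forms between the silylated nitrogen and the brominated carbon. N4-C8 forms between the unsubstituted end nitrogen and the carbon that bears hydrogen. No bond breaks in this step. N3-N5, N5-N4 and C9-C8 all remain as bonds, and each of the three goes down in bond order from one end of the path to the other.

The product is `C[Si](C)(C)[n:3]1[n:5][n:4][cH:8][c:9]1Br`, a triazole. Each group stays on the atom that carried it at the start: the trimethylsilyl group on N3, the bromine atom on C9 and the hydrogen atom on C8. The silylated nitrogen and the brominated carbon are now bonded neighbours, so the two substituents sit on adjacent ring atoms, while N5 and N4 carry no substituent at all.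

Counted from the complex of the two partners, the energies are electronic, at B3LYP-D3(BJ)/def2-SVP in the gas phase; how far a bond has come is measured by the share made of its change in Wiberg bond order from end to end of the path. The barrier comes to 21.0 kcal/mol, the reaction energy to -65.7 kcal/mol. The saddle point in numbers: N3-C9 2.16 Å (bond order 0.30) and N4-C8 2.18 Å (bond order 0.31). The 145 steps of its class, computed alike, have a median of 22% for how far the two forming bonds have come at the saddle point, and eight of ten lie between 21% and 24%; here it is 23% on the mean: this step lies at the upper edge of that span, within a point of its end. Of these steps the half with a reaction energy of -66.6 kcal/mol or under has its saddle points at a median of 21%, the other half at 22%: within a point of each other: in this class the two halves do not part; this step is of the less downhill half. Its class beside two others computed alike, in the order of their median reaction energies; each gives that median and the median of how far the bonds have come at the saddle points: this step's own class, 145 steps: -66.6 kcal/mol, 22%; 43 steps of the kind a 4 pi electrocyclic ring closure of a pentadienyl cation: -19.5 kcal/mol, 29%; 58 steps of the kind a 1,5-electrocyclisation of a vinyldiazo compound to a 3H-pyrazole: -2.4 kcal/mol, 41%. A next step of this step's class has 2 points to allow for around the class's median: eight of ten or more of its steps keep within that. At the more reliable ωB97M-V/def2-TZVP the median reaction energy for the 1,5-electrocyclisation of a vinyldiazo compound to a 3H-pyrazole would be about -9 kcal/mol in place of -2.4 kcal/mol.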